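`C[C:7](=O)[C@H:1](C)/[N:3]=[CH:5]\N`

In the reactant, C1 carries a methyl group and an acetyl group whose carbonyl carbon is C7. C1 is also bound to N3, and N3 is doubly bound to C5, which carries an amino group. The reaction as drawn is `C[C:7](=O)[C@H:1](C)/[N:3]=[CH:5]\N>>C[C:7](=O)[C@@H:5](N)/[N:3]=[CH:1]\C`. In the product, C5 carries the amino group and the acetyl group, while C1 keeps its methyl group and is doubly bound to N3. The acetyl group has therefore moved across N3 from C1 to C5, so C1-C7 breaks and C7-C5 forms. C1-N3 rises to a double bond, and C5-N3 drops to a single bond. At the transition state the reacting atoms form a ring of four atoms.

The forecaster reasoned that a shift across three atoms would lack a favourable orbital pathway. The carbonyl group should accept electron density from the aza-allyl fragment, and the amino group on C5 should help the acyl group arrive. The barrier should still be high. The forecaster reasoned that C1-C7 would lengthen first as the aza-allyl fragment began to delocalize, and that C7 would approach C5 only then. The forecaster expected a single concerted passage because the separated acyl and aza-allyl fragments would not be stable. The forecaster expected a modest energy change and a transition state roughly midway between the two ends.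

Barriers are counted from the minimum at the reactant end of the path; unless something else is named they are given in electronic energy, in the gas phase, at B3LYP-D3(BJ)/def2-SVP. By bond order is meant the Wiberg bond order in the IAO basis.

For C7 and its two partners C1 and C5, at 4% of the stretch of the path in which the bonds change the electronic energy at B3LYP-D3(BJ)/def2-SVP in the gas phase is 26.7 kcal/mol above the minimum at the reactant end of the path, with C7-C5 at 2.48 Å (bond order 0.05), C1-C7 at 1.67 Å (0.86).

How high does the path climb? The calculation finds a barrier of 73.2 kcal/mol in electronic energy above the minimum at the reactant end of the path at B3LYP-D3(BJ)/def2-SVP in the gas phase, next to a barrier of 77.8 kcal/mol in electronic energy above the minimum at the reactant end of the path at ωB97M-V/def2-TZVP//B3LYP-D3(BJ)/def2-SVP in the gas phase. On the height of the climb, the blind forecast of 45.0 kcal/mol for the barrier in electronic energy above the minimum at the reactant end of the path at B3LYP-D3(BJ)/def2-SVP in the gas phase was 28.2 kcal/mol too low.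

Where does the transition state lie? The transition state lies at 47% of the stretch of the path in which the bonds change. The blind forecast that the transition state would be central holds: judged by how far the bond changes have come, the transition state is central.

Do C1-C7 and C7-C5 change together or one after the other? C1-C7 is half changed at 38% of the stretch of the path in which the bonds change, while C7-C5 is half changed at 59% of that stretch. As for the sequence, the blind forecast that C1-C7 would change before C7-C5 along the path holds: along the path C1-C7 changes before C7-C5. The forecast that the path would run in one stage holds: the path has a single stage.

Looking again at C7-C5 and C1-C7, at 51% of the stretch of the path in which the bonds change the electronic energy at B3LYP-D3(BJ)/def2-SVP in the gas phase is 72.6 kcal/mol above the minimum at the reactant end of the path, with C7-C5 at 2.09 Å (bond order 0.36), C1-C7 at 2.19 Å (0.30). At 51% of that stretch the path is not yet at its end: the energy there lies 58.8 kcal/mol above the minimum at the product end of the path. The step has a reaction energy in electronic energy between the minima at the two ends of the path at B3LYP-D3(BJ)/def2-SVP in the gas phase that comes to 13.8 kcal/mol.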